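`C=C/[CH:6]=[N+:7](/C)[O-:8].COC[C:2]#[N:1]>>C=C[C@@H:6]1[N:7](C)[O:8][C:2](COC)=[N:1]1`

`C=C/[CH:6]=[N+:7](/C)[O-:8].c1coc([C:2]#[N:1])n1>>C=C[C@@H:6]1[N:7](C)[O:8][C:2](c2ncco2)=[N:1]1`

One class holds both reactions shown: taken from left to right as drawn, either one is a 1,3-dipolar cycloaddition of a nitrone to a cyano group.

One group separates the two reactions: C2 of the cyano group carries a methoxymethyl group in the methoxymethyl member and an oxazol-2-yl group in the oxazol-2-yl member. The left-hand side of each reaction holds two molecules. One is the same nitrone in both, with C6 double-bonded to N7, a positive charge on N7 and a negative charge on O8. The other is the cyano compound, with a triple bond between C2 and N1. The right-hand side holds one molecule, built around a five-membered ring of C6, N7, O8, C2 and N1. Two bonds are new in both members: C6-N1 and O8-C2. C6-N7 drops to a single bond, N1-C2 is a double bond in place of the triple bond, and the formal charges on N7 and O8 are gone. The changed group sits directly on C2, an atom whose bonds change, on both sides. On the right-hand side, C2 is the ring carbon between O8 and N1, and the group stands outside the ring. In the methoxymethyl member, a methylene is bonded to C2, and the ether oxygen sits one atom beyond it. In the oxazol-2-yl member, a five-membered ring is bonded to C2 through the ring carbon between its oxygen and its nitrogen.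

Two reaction energies within 1.0 kcal/mol of each other are too close to call; otherwise the more negative one is named as the lower; gas phase and electronic energy are common to the four reaction energies; the four numbers rest on the structures optimised at B3LYP-D3(BJ)/def2-SVP; right-hand side less left-hand side, taken between the separate, relaxed molecules of the two sides: that is either member's reaction energy.

At B3LYP-D3(BJ)/def2-SVP the reaction energy of the methoxymethyl member is -20.1 kcal/mol and that of the oxazol-2-yl member -21.0 kcal/mol; the two differ by 0.9 kcal/mol: too close to call.

The methoxymethyl member has a reaction energy of -12.8 kcal/mol at B3LYP-D3(BJ)/def2-TZVP, the oxazol-2-yl member one of -14.6 kcal/mol; the difference comes to 1.8 kcal/mol, and the lower value belongs to the oxazol-2-yl member.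

The difference, the oxazol-2-yl member's reaction energy less the methoxymethyl member's, is itself a reaction energy: that of a formal exchange, the oxazol-2-yl member's reaction run forwards and the methoxymethyl member's run backwards.

As the level changes, the methoxymethyl member's reaction energy shifts by +7.3 kcal/mol, the oxazol-2-yl member's by +6.4 kcal/mol; the difference between the two changes by 0.9 kcal/mol, from -0.9 kcal/mol to -1.8 kcal/mol.

Within the class (48 counted pairs from 43 reactions), the median sizes are 7.1 kcal/mol for the shift of a reaction energy and 0.8 kcal/mol for the change of a difference; in eight pairs out of ten the change stays at 1.2 kcal/mol or less; for the 27 pairs that can be ranked at B3LYP-D3(BJ)/def2-SVP, the ranking at B3LYP-D3(BJ)/def2-TZVP is the same in 25, reversed in none and too close to call in 2; this pair was itself counted.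

On a further pair from this class, the difference at B3LYP-D3(BJ)/def2-SVP is kept as the estimate at B3LYP-D3(BJ)/def2-TZVP, with 1.2 kcal/mol either way covering eight cases out of ten; the ranking is kept in 25 of 27 ranked pairs; single reaction energies are shifted at least twice as much, 7.1 kcal/mol against 0.8 kcal/mol in the median; agreement between the two settings is counted; the accuracy of either level is a separate matter.

In this pair the difference changes by 0.9 kcal/mol, within the rule's 1.2 kcal/mol; and a ranking is possible at B3LYP-D3(BJ)/def2-TZVP (the oxazol-2-yl member lower) but not at B3LYP-D3(BJ)/def2-SVP.

How often such an estimate holds was counted on some computed cases of the class; for further cases it may hold less often.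

B3LYP-D3(BJ)/def2-TZVP puts the reaction energies too high: on the same geometries ωB97M-V/def2-TZVP gives -23.7 kcal/mol for the methoxymethyl member and -25.9 kcal/mol for the oxazol-2-yl member.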